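In `C[S@:3](=O)[O:8][CH2:4][C:2](Cl)=[CH2:5]>>C[S@@:3](=O)([CH2:5][C:2](Cl)=[CH2:4])=[O:8]`, the bond C5-S3 has to form and the bond C4-O8 has to break. As drawn, from left to right, this step is a [2,3] rearrangement of an allyl sulfinate to an allyl sulfone. In the reactant, S3 carries a methyl group and a doubly bonded oxygen, and it is tied through O8 to the methylene carbon C4. C4 is joined to C2, which bears the chlorine and is double-bonded to the methylene end C5. In the product, S3 is attached directly to C5, and O8 stands on S3 alone as a doubly bonded oxygen. S3 has three neighbours in the reactant and four in the product. The three-carbon chain C4, C2, C5 is therefore held to sulfur by its opposite end. Within that chain, C2-C4 rises to a double bond and C5-C2 drops to a single bond, while O8-S3 gains double-bond character. The methyl group and the chlorine stay on their atoms throughout.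

The saddle point and the minima on both sides were optimised at B3LYP-D3(BJ)/def2-SVP, and every other level here is a single point on those geometries. At the saddle point the reacting atoms form a ring of five atoms: S3, O8, C4, C2 and C5. How high does this saddle point lie above the reactant? How far does that height differ from level to level? And on which side of zero does the reaction energy fall at each level?

For the energies, what follows is electronic energy at B3LYP-D3(BJ)/def2-SVP in the gas phase wherever nothing else is named, with each barrier counted from the reactant at its lowest located minimum. The first single point changes the basis set alone: going from B3LYP-D3(BJ)/def2-SVP to B3LYP-D3(BJ)/def2-TZVP//B3LYP-D3(BJ)/def2-SVP, in electronic energy in the gas phase, lowers the barrier, counted from the reactant at its lowest located minimum, by 7.5 kcal/mol. The next changes the functional alone: going from B3LYP-D3(BJ)/def2-SVP to PBE0-D3(BJ)/def2-SVP//B3LYP-D3(BJ)/def2-SVP, in electronic energy in the gas phase, raises the barrier, counted from the reactant at its lowest located minimum, by 1.1 kcal/mol. The third keeps that functional and changes the basis set as well: going from B3LYP-D3(BJ)/def2-SVP to PBE0-D3(BJ)/def2-TZVP//B3LYP-D3(BJ)/def2-SVP, in electronic energy in the gas phase, lowers the barrier, counted from the reactant at its lowest located minimum, by 6.0 kcal/mol. The remaining level brings in another functional, again with the changed basis set: going from B3LYP-D3(BJ)/def2-SVP to M06-2X/def2-TZVP//B3LYP-D3(BJ)/def2-SVP, in electronic energy in the gas phase, raises the barrier, counted from the reactant at its lowest located minimum, by 1.7 kcal/mol.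

The barriers themselves come in the same order of levels. The geometry's own level gives the step a barrier in electronic energy above the reactant at its lowest located minimum at B3LYP-D3(BJ)/def2-SVP in the gas phase that comes to 37.6 kcal/mol. The single point with the changed basis set returns a barrier in electronic energy above the reactant at its lowest located minimum at B3LYP-D3(BJ)/def2-TZVP//B3LYP-D3(BJ)/def2-SVP in the gas phase that comes to 30.1 kcal/mol. With the changed functional on the original basis set, the step has a barrier in electronic energy above the reactant at its lowest located minimum at PBE0-D3(BJ)/def2-SVP//B3LYP-D3(BJ)/def2-SVP in the gas phase that comes to 38.7 kcal/mol. Changing both yields a barrier in electronic energy above the reactant at its lowest located minimum at PBE0-D3(BJ)/def2-TZVP//B3LYP-D3(BJ)/def2-SVP in the gas phase that comes to 31.6 kcal/mol. The remaining level arrives at a barrier in electronic energy above the reactant at its lowest located minimum at M06-2X/def2-TZVP//B3LYP-D3(BJ)/def2-SVP in the gas phase that comes to 39.3 kcal/mol.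

Now the two ends of the step, taken in the same order of levels. The geometry's own level places them at a 4.0 kcal/mol reaction energy in electronic energy between the separate, relaxed molecules of the two sides at B3LYP-D3(BJ)/def2-SVP in the gas phase. The single point with the changed basis set returns a -10.9 kcal/mol reaction energy in electronic energy between the separate, relaxed molecules of the two sides at B3LYP-D3(BJ)/def2-TZVP//B3LYP-D3(BJ)/def2-SVP in the gas phase. With the changed functional on the original basis set, the calculation arrives at a -0.1 kcal/mol reaction energy in electronic energy between the separate, relaxed molecules of the two sides at PBE0-D3(BJ)/def2-SVP//B3LYP-D3(BJ)/def2-SVP in the gas phase. Changing both yields a -14.3 kcal/mol reaction energy in electronic energy between the separate, relaxed molecules of the two sides at PBE0-D3(BJ)/def2-TZVP//B3LYP-D3(BJ)/def2-SVP in the gas phase. The remaining level closes the series with a -8.6 kcal/mol reaction energy in electronic energy between the separate, relaxed molecules of the two sides at M06-2X/def2-TZVP//B3LYP-D3(BJ)/def2-SVP in the gas phase.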